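Question: how high is the barrier of this step, and how far does that number depend on the way it is quoted?

As drawn, the step is `C/[CH:6]=[CH:8]/Br.O=[N+]([O-])c1cccc([C:5](=[O:2])[O:7][OH:4])c1>>C[C@@H:6]1[C@@H:8](Br)[O:4]1.O=[N+]([O-])c1cccc([C:5]([OH:2])=[O:7])c1`. In the alkene, the double bond joins C6, which carries a methyl group, to C8, which carries a bromine atom, and each of these two carbons also bears one hydrogen. In the peracid, C5 stands on a benzene ring that also bears a nitro group. C5 is double-bonded to O2 and single-bonded to O7, and the chain runs on from O7 to O4, which carries H4.

The step drawn here, read from left to right, is an epoxidation of an alkene by a peracid (the Prilezhaev reaction).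

Reading across the arrow, C6-O4 and C8-O4 form. The product `C[C@H:6]1[O:4][C@@H:8]1Br` holds a three-membered ring. O4-O7 and O4-H4 break, and H4-O2 forms. C6-C8 drops to a single bond, C5-O2 drops to a single bond, and O7-C5 rises to a double bond. The other product, `O=C(O)c1cccc([N+](=O)[O-])c1`, is a carboxylic acid that still has its nitro group.

Three questions are open. How high does the saddle point stand? How far does that figure move when the geometries stay and the method of scoring them changes? How far does it move in a continuum medium?

Energies are given in electronic energy at ωB97M-V/def2-TZVP//B3LYP-D3(BJ)/def2-SVP in the gas phase, unless something else is named, and a barrier is counted from the separated molecules. The saddle point of this step has a barrier of 23.5 kcal/mol in electronic energy above the separated molecules at ωB97M-V/def2-TZVP//B3LYP-D3(BJ)/def2-SVP in the gas phase.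

Now the method changes. Side by side, on the geometries optimised at B3LYP-D3(BJ)/def2-SVP, the saddle point's and those of the minima on both sides, the barrier in electronic energy above the separated molecules in the gas phase comes to 12.0 kcal/mol at B3LYP-D3(BJ)/def2-SVP, 10.9 kcal/mol at B3LYP-D3(BJ)/6-31G(d), 27.5 kcal/mol at M06-2X/def2-TZVP, 23.6 kcal/mol at ωB97X-D/def2-TZVP and 23.5 kcal/mol at ωB97M-V/def2-TZVP. One of these keeps the functional of the optimisation: going from B3LYP-D3(BJ)/def2-SVP to B3LYP-D3(BJ)/6-31G(d)//B3LYP-D3(BJ)/def2-SVP, in electronic energy in the gas phase, lowers the barrier, counted from the separated molecules, by 1.1 kcal/mol. The next comparison brings in another functional: going from B3LYP-D3(BJ)/def2-SVP to M06-2X/def2-TZVP//B3LYP-D3(BJ)/def2-SVP, in electronic energy in the gas phase, raises the barrier, counted from the separated molecules, by 15.5 kcal/mol. The third comparison is of the same kind: going from B3LYP-D3(BJ)/def2-SVP to ωB97X-D/def2-TZVP//B3LYP-D3(BJ)/def2-SVP, in electronic energy in the gas phase, raises the barrier, counted from the separated molecules, by 11.6 kcal/mol.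

Four continuum media remain, taken in pairs. The barrier, counted from the separated molecules, falls by 1.4 kcal/mol on the way from the gas phase into a conductor-like polarizable continuum model of acetonitrile, at B3LYP-D3(BJ)/def2-SVP, in electronic energy, and the barrier, counted from the separated molecules, moves by 0.4 kcal/mol, which counts as about the same, on the way from the gas phase into the SMD (solvation model based on density) continuum model of acetonitrile, at B3LYP-D3(BJ)/def2-SVP, in electronic energy. The barrier, counted from the separated molecules, moves by 0.7 kcal/mol, which counts as about the same, on the way from the gas phase into a conductor-like polarizable continuum model of toluene, at B3LYP-D3(BJ)/def2-SVP, in electronic energy, and the barrier, counted from the separated molecules, moves by 0.1 kcal/mol, which counts as about the same, on the way from the gas phase into the SMD (solvation model based on density) continuum model of toluene, at B3LYP-D3(BJ)/def2-SVP, in electronic energy.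

Where does the step lead? The path has a -59.7 kcal/mol reaction energy in electronic energy between the minima at the two ends of the path at B3LYP-D3(BJ)/def2-SVP in the gas phase. The step has a -58.9 kcal/mol reaction energy in electronic energy between the minima at the two ends of the path at ωB97M-V/def2-TZVP//B3LYP-D3(BJ)/def2-SVP in the gas phase.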